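Begin with what the drawing alone will support, and trust nothing past it. A drawing shows the two ends of a path and is silent on everything between them. At the reactant end stand the two partners as drawn, the alcohol `COCCO` and the imine `C/N=C/CC(F)(F)F`. The whole reaction, with its labels, is `COC[CH2:5][OH:1].C/[N:9]=[CH:4]/CC(F)(F)F>>COC[CH:5]=[O:1].C[NH:9][CH2:4]CC(F)(F)F`. The step drawn here, read from left to right, is an uncatalysed transfer of two hydrogens from an alcohol to an imine.

In the alcohol, O1 carries H1, and C5 carries H5 beside a second hydrogen and a methylene that leads on to a methoxy group. In the imine, C4 and N9 are joined by a double bond; N9 bears a methyl group, and C4 bears one hydrogen and a methylene that leads on to the trifluoromethyl group. Read across the arrow, H5-C5 and O1-H1 break, and H5-C4 and H1-N9 form. C5-O1 rises to a double bond, and C4-N9 drops to a single bond. H5 passes from C5 to C4, and H1 from O1 to N9.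

That much is bookkeeping. It says nothing about cost or about where the top of the path stands. The terms of every number come next: unless the sentence names something else, read every energy as electronic energy at B3LYP-D3(BJ)/def2-SVP in the gas phase and every barrier as measured from the complex of the two partners. Bond orders need their terms too: the charges are IAO charges and the bond orders are of Wiberg's kind, in the IAO basis.

Where does the transition state lie? 48% of the stretch of the path in which the bonds change lies before the transition state. Is that early, late or central? Early or late is judged here by the bond orders: on average the four forming and breaking bonds have come 50% of their way at the transition state (early under 40%, late over 60%), which makes it central; the place on the way, in per cent of the stretch, is a second measure.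

H1 and H5 are the atoms to inspect there. Where does each stand between the atom it is leaving and the atom it is joining? 48% into the stretch of the path in which the bonds change, the electronic energy at B3LYP-D3(BJ)/def2-SVP in the gas phase stands at 29.6 kcal/mol above the complex of the two partners; H5-C4 is 1.53 Å long (bond order 0.32), H1-N9 is 1.14 Å long (0.60), H5-C5 is 1.27 Å long (0.59), O1-H1 is 1.37 Å long (0.29).

How high is that top? The calculation gives a 29.6 kcal/mol barrier at B3LYP-D3(BJ)/def2-SVP in the gas phase, in electronic energy, above the complex of the two partners. Beside it stands a 36.2 kcal/mol barrier at ωB97M-V/def2-TZVP//B3LYP-D3(BJ)/def2-SVP in the gas phase, in electronic energy, above the complex of the two partners. The path has a single stage.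

Then come the two bonds that the drawing promises, H5-C4 and H1-N9, and the two it takes away, H5-C5 and O1-H1. What has become of all four further along the path? 77% into the stretch of the path in which the bonds change, the electronic energy at B3LYP-D3(BJ)/def2-SVP in the gas phase stands at 15.5 kcal/mol above the complex of the two partners; H5-C4 is 1.15 Å long (bond order 0.78), H1-N9 is 1.02 Å long (0.82), H5-C5 is 1.69 Å long (0.13), O1-H1 is 1.66 Å long (0.09).

From the point at 77% of that stretch the energy has 14.3 kcal/mol yet to fall to the minimum at the product end of the path. The calculation finds a 1.2 kcal/mol reaction energy at B3LYP-D3(BJ)/def2-SVP in the gas phase, in electronic energy, between the minima at the two ends of the path.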